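The two partners can be read off as drawn. In `C[C:3](C)=[N+:8]=[N-:1]` the carbon C3 carries two methyl groups and is joined by a double bond to N8, the central nitrogen, which bears the formal positive charge. The terminal nitrogen N1 bears the formal negative charge and has no substituent. In `C1COC(C[C:4]#[CH:7])O1` the triple bond runs between C4 and C7. C7 carries a single hydrogen. C4 carries a methylene group, and that methylene is attached to a ring of five atoms holding two oxygens. The ends of the alkyne differ by this one substituent, while the ends of the three-atom chain differ in element and in the two methyl groups.

Two orientations are open, and each joins the two molecules through two new bonds. In the substituted carbon at nitrogen path, `C[C:3](C)=[N+:8]=[N-:1].C1COC(C[C:4]#[CH:7])O1>>C[C:3]1(C)[N:8]=[N:1][C:4](CC2OCCO2)=[CH:7]1`, C3-C7 forms and N1-C4 forms. In the substituted carbon at carbon path, `C[C:3](C)=[N+:8]=[N-:1].C1COC(C[C:4]#[CH:7])O1>>C[C:3]1(C)[N:8]=[N:1][CH:7]=[C:4]1CC1OCCO1`, C3-C4 forms and N1-C7 forms. Either way a ring of five atoms closes, C3-N8 drops to a single bond, C4-C7 drops from a triple to a double bond, and the two methyl groups stay on a ring carbon that holds no hydrogen. The products differ in where the side chain stands: on the ring carbon bonded to N1 for the substituted carbon at nitrogen path, on the ring carbon bonded to C3 for the other.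

From these structures the forecaster reasoned that C3 would be the nucleophilic end of the dipole, made more so by its two methyl groups, and that N1 would be the electrophilic end. It reasoned that the dioxolanylmethyl group would put the larger coefficient of the accepting orbital of the alkyne on C7. The forecaster argued that joining C3 to C7 and N1 to C4 would therefore be the matched pairing. The forecaster thought that a bond from C3 to C4 would force the methyl groups and the branch on C4 together. The forecaster expected that the substituted carbon at nitrogen path would have the lower barrier.

Here the level is ωB97M-V/def2-TZVP//B3LYP-D3(BJ)/def2-SVP in the gas phase, energies are told in electronic energy and a barrier is measured from the separated molecules, save where something else is named. The blind forecast that the substituted carbon at nitrogen path would have the lower barrier does not hold: the barrier in electronic energy above the separated molecules at ωB97M-V/def2-TZVP//B3LYP-D3(BJ)/def2-SVP in the gas phase on the substituted carbon at carbon path, 13.5 kcal/mol, and that on the substituted carbon at nitrogen path, 12.5 kcal/mol, are about the same.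

Each path now goes to its own saddle point, where the reacting atoms form a ring of five atoms. The charges are IAO charges and the bond orders are of Wiberg's kind, in the IAO basis, at B3LYP-D3(BJ)/def2-SVP. The forming bonds are the lengths to look at. The optimised structures have C3-C7 at 2.24 Å and N1-C4 at 2.39 Å at the transition state of the substituted carbon at nitrogen path, and C3-C4 at 2.31 Å and N1-C7 at 2.28 Å at the transition state of the substituted carbon at carbon path. The transition state is early in both paths. At the other end of the question stand the charges. The two paths are about the same in the charge on C3 and the charge on N1, all at the transition state. The alkyne carbons are the same two atoms, C4 and C7, met from opposite ends of the chain. For these carbons, the calculation has C7 with a charge of -0.26 e at the transition state of the substituted carbon at nitrogen path and C4 with a charge of -0.06 e. The rival saddle point has C4 with a charge of -0.08 e at the transition state of the substituted carbon at carbon path and C7 with a charge of -0.25 e.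

Back at the barriers, the barrier in electronic energy above the separated molecules at ωB97M-V/def2-TZVP//B3LYP-D3(BJ)/def2-SVP in the gas phase of the substituted carbon at nitrogen path and that of the substituted carbon at carbon path lie 1.0 kcal/mol apart, which counts as about the same. The substituted carbon at nitrogen path and the substituted carbon at carbon path lie too close to name a winner. For the two products, the reaction energy in electronic energy between the separate, relaxed molecules of the two sides at ωB97M-V/def2-TZVP//B3LYP-D3(BJ)/def2-SVP in the gas phase on the substituted carbon at carbon path, -60.5 kcal/mol, and that on the substituted carbon at nitrogen path, -61.0 kcal/mol, are about the same. One further pair of barriers remains: the barrier in electronic energy above the separated molecules at B3LYP-D3(BJ)/def2-SVP in the gas phase on the substituted carbon at carbon path, 10.8 kcal/mol, and that on the substituted carbon at nitrogen path, 10.0 kcal/mol, are about the same.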